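Question: what is the barrier of this step, and how many different numbers can that one word stand for?

In `COC(=O)[N:5]=[N+:4]=[N-:9].CCC[CH:1]=[CH2:2]>>CCC[C@@H:1]1[N:9]=[N:4][N:5](C(=O)OC)[CH2:2]1`, N5 of the azide carries the ester group, N4 is the central nitrogen and N9 is the bare terminal nitrogen, while C1 of the alkene carries the propyl chain and C2 is a methylene end. As drawn, from left to right, this step is a 1,3-dipolar cycloaddition of an azide to an alkene. Two bonds form, N5-C2 and N9-C1, and C2-C1 and N4-N5 each drop to a single bond. The product holds a ring of five atoms: C1, C2, N5, N4 and N9.

The forecaster reasoned that the dipole would have to bend and the alkene carbons pyramidalize. It reasoned that the alkene would bring no activating substituent to help. It expected the ester group to help somewhat compared with an alkyl azide. For the reaction energy, the forecaster reasoned that two pi bonds would be traded for two new bonds. It expected the carbamate-type nitrogen of the product to stay conjugated with the carbonyl. It concluded that the ring closure should run downhill in electronic energy.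

To fix the terms, unless something else is named, barriers are counted from the separated molecules and given in electronic energy, in the gas phase, at ωB97M-V/def2-TZVP//B3LYP-D3(BJ)/def2-SVP. The calculation gives a barrier of 20.7 kcal/mol at ωB97M-V/def2-TZVP//B3LYP-D3(BJ)/def2-SVP in the gas phase, in electronic energy, above the separated molecules. The blind forecast of 21.0 kcal/mol for the barrier in electronic energy above the separated molecules at ωB97M-V/def2-TZVP//B3LYP-D3(BJ)/def2-SVP in the gas phase lies 0.3 kcal/mol over the calculated value and counts as a hit.

The next question is what happens to this number when the kind of energy changes, one term at a time. Zero-point energy brings a barrier of 21.7 kcal/mol at ωB97M-V/def2-TZVP//B3LYP-D3(BJ)/def2-SVP in the gas phase, in electronic energy with zero-point energy, above the separated molecules. Enthalpy comes next, with a barrier of 21.3 kcal/mol at ωB97M-V/def2-TZVP//B3LYP-D3(BJ)/def2-SVP in the gas phase, in enthalpy, above the separated molecules. Free energy gives the step a barrier of 33.4 kcal/mol at ωB97M-V/def2-TZVP//B3LYP-D3(BJ)/def2-SVP in the gas phase, in free energy (harmonic, 1 atm), above the separated molecules. The other standard state gives it a barrier of 31.5 kcal/mol at ωB97M-V/def2-TZVP//B3LYP-D3(BJ)/def2-SVP in the gas phase, in free energy (harmonic, 1 M), above the separated molecules.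

The treatment of low modes after Grimme gives each vibration an entropy between that of a harmonic oscillator and that of a free rotor, the softer the vibration the closer to the rotor, while zero-point energy and enthalpy stay harmonic. That treatment yields a barrier of 34.7 kcal/mol at ωB97M-V/def2-TZVP//B3LYP-D3(BJ)/def2-SVP in the gas phase, in free energy (low modes after Grimme, 1 atm), above the separated molecules. At the other standard state it yields a barrier of 32.8 kcal/mol at ωB97M-V/def2-TZVP//B3LYP-D3(BJ)/def2-SVP in the gas phase, in free energy (low modes after Grimme, 1 M), above the separated molecules.

Now the level of theory. Turning to the electronic barrier again, on the geometries optimised at B3LYP-D3(BJ)/def2-SVP, the saddle point's and those of the minima on both sides, the barrier in electronic energy above the separated molecules in the gas phase comes to 13.6 kcal/mol at B3LYP-D3(BJ)/def2-SVP, 17.3 kcal/mol at B3LYP-D3(BJ)/def2-TZVP, 19.9 kcal/mol at M06-2X/6-311+G(d,p), 23.0 kcal/mol at M06-2X/def2-TZVP and 20.7 kcal/mol at ωB97M-V/def2-TZVP. Within one functional, from B3LYP-D3(BJ)/def2-SVP to B3LYP-D3(BJ)/def2-TZVP//B3LYP-D3(BJ)/def2-SVP the barrier, counted from the separated molecules, rises by 3.7 kcal/mol; both barriers are in electronic energy in the gas phase. With the functional changed, from B3LYP-D3(BJ)/def2-SVP to M06-2X/6-311+G(d,p)//B3LYP-D3(BJ)/def2-SVP the barrier, counted from the separated molecules, rises by 6.3 kcal/mol; both barriers are in electronic energy in the gas phase. Likewise, from B3LYP-D3(BJ)/def2-SVP to M06-2X/def2-TZVP//B3LYP-D3(BJ)/def2-SVP the barrier, counted from the separated molecules, rises by 9.4 kcal/mol; both barriers are in electronic energy in the gas phase.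

Continuum solvent enters at the end of this survey. For the first model, at B3LYP-D3(BJ)/def2-SVP, in electronic energy, a conductor-like polarizable continuum model of acetonitrile in place of the gas phase moves the barrier, counted from the separated molecules, by 0.5 kcal/mol: the two values count as about the same. At B3LYP-D3(BJ)/def2-SVP, in electronic energy, the SMD (solvation model based on density) continuum model of acetonitrile in place of the gas phase moves the barrier, counted from the separated molecules, by 1.0 kcal/mol: the two values count as about the same. At B3LYP-D3(BJ)/def2-SVP, in electronic energy, a conductor-like polarizable continuum model of toluene in place of the gas phase moves the barrier, counted from the separated molecules, by 0.4 kcal/mol: the two values count as about the same. At B3LYP-D3(BJ)/def2-SVP, in electronic energy, the SMD (solvation model based on density) continuum model of toluene in place of the gas phase lowers the barrier, counted from the separated molecules, by 1.2 kcal/mol.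

There remains the place where the step leads. The step shows a -24.1 kcal/mol reaction energy at B3LYP-D3(BJ)/def2-SVP in the gas phase, in electronic energy, between the minima at the two ends of the path. It also has a -27.2 kcal/mol reaction energy at ωB97M-V/def2-TZVP//B3LYP-D3(BJ)/def2-SVP in the gas phase, in electronic energy, between the minima at the two ends of the path. The calculation adds a -32.6 kcal/mol reaction energy at ωB97M-V/def2-TZVP//B3LYP-D3(BJ)/def2-SVP in the gas phase, in electronic energy, between the separate, relaxed molecules of the two sides. The blind forecast of -32.0 kcal/mol for the reaction energy in electronic energy between the separate, relaxed molecules of the two sides at ωB97M-V/def2-TZVP//B3LYP-D3(BJ)/def2-SVP in the gas phase lies 0.6 kcal/mol over the calculated value and counts as a hit.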